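`C[C:2](=[CH2:1])[C:4](F)=[CH2:3].C[CH:8]=[O:7]>>C[C:2]1=[C:4](F)[CH2:3][O:7][C@H:8](C)[CH2:1]1`

`C[C:2](=[CH2:1])[C:4](F)=[CH2:3].FC(F)(F)[CH:8]=[O:7]>>C[C:2]1=[C:4](F)[CH2:3][O:7][C@H:8](C(F)(F)F)[CH2:1]1`

Read from left to right, both reactions drawn here are of one class: each is a hetero-Diels-Alder reaction of a diene with a heterodienophile.

In the methyl member and the trifluoromethyl member alike, the diene is `[CH2:1]=[C:2](C)[C:4](=[CH2:3])F`: a chain of four carbons in which C1-C2 and C4-C3 are double bonds, joined through C2-C4, with a methyl group on C2 and a fluorine atom on C4. Each member's heterodienophile is an aldehyde, with C8 doubly bonded to O7. In both members two new bonds form, C1-C8 and C3-O7, and no bond breaks outright. C1-C2, C4-C3 and C8-O7 each drop to a single bond, while C2-C4 rises to a double bond. The one change lies in the aldehyde: the methyl member uses acetaldehyde, `C[CH:8]=[O:7]`, with a methyl group on C8, and the trifluoromethyl member uses trifluoroacetaldehyde, `[O:7]=[CH:8]C(F)(F)F`, with a trifluoromethyl group on C8. This group therefore stands directly on a reacting atom, one that gains a bond to C1. Each product is a dihydropyran, a six-membered ring of C1, C2, C4, C3, O7 and C8, with a double bond between C2 and C4. Its C8 is a stereocentre that carries a hydrogen atom and the group of the member.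

The geometries come from the gas phase for both media; either member's barrier starts from the separated molecules; two barriers that lie 1.0 kcal/mol or less apart count as too close to call; all barriers here are electronic energies from one level, B3LYP-D3(BJ)/def2-SVP. The methyl member comes to a barrier of 23.1 kcal/mol in the gas phase, the trifluoromethyl member to one of 11.3 kcal/mol: the trifluoromethyl member has the lower one, by 11.8 kcal/mol. For the methyl member the barrier in a conductor-like polarizable continuum model of toluene is 23.6 kcal/mol, for the trifluoromethyl member it is 10.9 kcal/mol; between the two lies a gap of 12.7 kcal/mol, the trifluoromethyl member being the lower. From the gas phase to the conductor-like model of toluene the methyl member's barrier moves by +0.5 kcal/mol and the trifluoromethyl member's by -0.4 kcal/mol; the gap, the trifluoromethyl member's barrier less the methyl member's, goes from -11.8 kcal/mol to -12.7 kcal/mol: a move of 0.9 kcal/mol. Over 507 counted pairs, made of 515 reactions of this class, by size, the median move is 0.5 kcal/mol for a barrier and 0.3 kcal/mol for a gap, and eight gaps of ten move by 0.7 kcal/mol or less; where the gap is called in the gas phase, in 355 pairs, the order holds in the conductor-like model of toluene in 337, turns in none and is too close to call in 18; the count holds this pair too. Turning to a further pair of the class, carry the gap over from the gas phase to the conductor-like model of toluene unchanged and allow 0.7 kcal/mol, which covers eight cases of ten; a barrier by itself moves by 0.5 kcal/mol in the median, more than a gap (0.3 kcal/mol) but less than twice as far; these numbers are on the change of medium alone, not on how true the continuum model is. Here the gap moves by 0.9 kcal/mol and so lies beyond the 0.7 kcal/mol that eight of ten keep; and the order stands: the lower barrier is the trifluoromethyl member's in the gas phase and in the conductor-like model of toluene.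

How often such an estimate holds was counted on some computed cases of the class; for further cases it may hold less often.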